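`OC[c:3]1o[n:6][c:10](O)[cH:1]1>>OC[C:3]12O[N:6]1[C:10](O)=[CH:1]2` is the first reaction and `O/N=C1/C[CH2:8][C@H:2]1[OH:5]>>O/N=C(/C[CH3:8])[CH:2]=[O:5]` is the second reaction. Which has the higher barrier, the isoxazole that closes into a fused bicycle or the cyclobutanol oxime that opens while handing a hydrogen from oxygen to carbon, and is the gap between them the same in electronic energy and in free energy?

Notes on the first reaction, starting side `OC[c:3]1o[n:6][c:10](O)[cH:1]1`. The molecule is an isoxazole, a five-membered ring that runs C3, ring oxygen, N6, C10, C1 and back to C3. C3 carries a hydroxymethyl group, C10 carries a hydroxy group, and C1 carries the one ring hydrogen. The ring oxygen stands between C3 and N6, which are one atom apart at the start. The one new bond goes across the ring: C3-N6 forms. With it in place the product `OC[C:3]12O[N:6]1[C:10](O)=[CH:1]2` has two rings that share the new edge: a three-membered ring of C3, the oxygen and N6, and a four-membered ring of C3, N6, C10 and C1. What remains is a reshuffle of the ring's multiple bonds. C3-C1 drops to a single bond. C10-C1 rises to a double bond. C10-N6 drops to a single bond. Every atom keeps the neighbours it had, and C3 and N6 each take on one neighbour in addition. C3 ends with four single bonds: to the hydroxymethyl carbon, to the oxygen, to N6 and to C1. The hydroxymethyl and hydroxy groups go through untouched. I count five bonds to hydrogen in the drawing: one on each of the two hydroxy oxygens, two on the methylene carbon, one on C1.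

Now the second reaction, starting side `O/N=C1/C[CH2:8][C@H:2]1[OH:5]`. It is a four-membered carbon ring: the oxime carbon, an unlabelled methylene, C8 (also a methylene) and C2. The oxime carbon has a double bond to nitrogen, and the nitrogen bears a hydroxy group. C2 bears one hydrogen and the hydroxy group made of O5 and H5. Two bonds break. C8-C2 breaks, which opens the ring. O5-H5 breaks, which frees the hydrogen. One bond forms: C8-H5 forms. C2-O5 rises to a double bond. At the saddle point the reacting atoms C8, C2, O5 and H5 form a ring of four atoms. The product `O/N=C(/C[CH3:8])[CH:2]=[O:5]` is an open chain. C8 is now the methyl end of an ethyl group on the oxime carbon, and C2 is an aldehyde carbon on the same oxime carbon. The oxime with its hydroxy group goes through untouched. Bonds to hydrogen in the starting molecule come to seven: one on the oxime oxygen, two on the unlabelled methylene, two on C8, one on C2, and H5 on O5.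

Alike, read off the drawings: each starting molecule is a single ring, each holds a nitrogen bonded to an oxygen, and each bears hydroxy groups. Unlike: the isoxazole ring has five members with two heteroatoms in it, while the cyclobutane ring has four carbons and keeps its nitrogen and oxygens outside. The closure goes from one ring to two, the opening from one ring to an open chain. The closure ends with a carbon-carbon double bond inside a four-membered ring, the opening ends with an aldehyde. The side groups differ too. On the count of molecules and on the part hydrogen plays, in the second reaction a hydrogen is among the atoms whose bonds form or break, in the first reaction none is; both start from one molecule and end as one.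

The level is ωB97M-V/def2-TZVP on geometries from B3LYP-D3(BJ)/def2-SVP in the gas phase throughout; each barrier is counted from the minimum at the reactant end of the path. Temperature 298.15 K; zero-point and thermal terms from a frequency calculation at B3LYP-D3(BJ)/def2-SVP. The barrier of the first reaction, kind by kind, in kcal/mol: 86.8 (electronic energy), 83.4 (with zero-point energy), 83.6 (enthalpy), 83.2 (free energy, harmonic, 1 atm), 83.2 (free energy, low modes after Grimme, 1 M). The second reaction's barrier in kcal/mol: electronic energy 82.6; with zero-point energy 77.7; enthalpy 77.8; free energy (harmonic, 1 atm) 77.4; free energy (low modes after Grimme, 1 M) 77.6. A move of the standard state from 1 atm to 1 M changes neither free-energy barrier: one species goes in and one saddle point comes out in each reaction. The low modes' treatment after Grimme moves the first reaction's barrier by 0.0 and the second's by +0.2 kcal/mol in the last step, apart from the standard state.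

Back to the isoxazole closure against the cyclobutanol opening: the first reaction's barrier is the higher in both: by 4.2 kcal/mol in electronic energy and by 5.6 kcal/mol in free energy (low modes after Grimme, 1 M), a gap wider by 1.4 kcal/mol. For the isoxazole closure, with its five bonds to hydrogen left alone, among the 5,257 reactions from one molecule with no hydrogen among the atoms whose bonds form or break the zero-point step has a median of -1.9 and its first and last tenth at -3.3 and -0.8 kcal/mol: the first reaction's, -3.4 kcal/mol, lies below the first. The cyclobutanol opening moves H5 from O5 to C8, and among the 107 reactions from one molecule, where a hydrogen goes from oxygen to carbon, the zero-point step has a median of -4.3 and its first and last tenth at -5.5 and -3.0 kcal/mol: the second reaction's, -4.9 kcal/mol, lies between these two tenths. Side by side, ring closure and ring opening: adding zero-point energy moves the second reaction's barrier by -4.9 and the first reaction's by -3.4 kcal/mol: the second reaction's step is the lower by 1.5 kcal/mol. Counting bonds to hydrogen off the drawings gives five for the isoxazole and seven for the cyclobutanol oxime; above 2,500 cm-1 the first reaction has five modes in the reactant and five at the saddle point, the second seven and six; in both the first count equals the number of bonds to hydrogen atoms. O5-H5 breaks in the ring opening, and of the two zero-point steps the modes above 2,500 cm-1 give -0.1 in the first reaction and -5.6 kcal/mol in the second, 5.5 kcal/mol apart, the lower in the second reaction; all other modes together give -3.3 in the first and +0.7 kcal/mol in the second. With a hydrogen shift placed beside a closure of heavy atoms, the zero-point step is the lower where a hydrogen is among the atoms whose bonds form or break, as in 79 of 100 pairs of this kind. The modes above 2,500 cm-1 are the stretches of the bonds to hydrogen; in the second reaction the one such bond that breaks has no stretch of that kind at the saddle point: it has become the motion over the barrier, which carries no zero-point energy: so the second reaction's barrier with zero-point energy falls.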